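The forecaster thought of a ketene and an aldehyde closing a four-membered lactone ring. I take that as my start and look at the drawn structures. Partner A is `C[C:4](=[C:5]=O)C(C)C`, which bears C4 and C5, and partner B is `CCC[CH:1]=[O:9]`, which bears C1 and O9. C4 carries a methyl group and an isopropyl group. C5 sits between C4 and its oxygen. C1 carries a propyl chain and a hydrogen. In the product the ring holds C1, C4, C5 and O9. C4-C1 is a new bond. C5-O9 is a new bond. C4-C5 drops to a single bond, and C1-O9 drops to a single bond. C5 keeps its double bond to the other oxygen. That is all I can read off the drawing.

Now the reasoning from the structures alone. The forecaster reasoned that O9 would act as the nucleophilic end of the carbonyl. It reasoned that C5 would act as the electrophilic centre of partner A. It expected C5-O9 to be well on its way at the transition state. The forecaster argued that density pulled into partner A should let C4 turn nucleophilic toward C1. It pictured C4-C1 as a weak contact at that point.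

The height of the barrier should depend on both partners. The forecaster thought the methyl and isopropyl groups would make C5 a poorer electrophile. It reasoned that the isopropyl group should get in the way as C4 approached C1. It judged the oxygen of a plain alkyl aldehyde to be only moderately nucleophilic. It also expected ring closure to cost something at the transition state. It concluded that these factors together should set the barrier.

The forecaster reasoned that one bond would be well advanced while the other would be far from formed. The forecaster judged the forming ring to be roughly midway between open and closed. It concluded that the transition state would sit centrally on the path.

I turn to the calculation. What does the path look like? The path has a single stage. The saddle point carries a single imaginary frequency of 471i cm-1. Which motion is that? Of the stretching of the two forming bonds in the imaginary mode, C4-C1 makes up 16%. Of the stretching of the two forming bonds in the imaginary mode, C5-O9 makes up 84%.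

Now the geometry, one bond at a time. I begin with C4-C1. The optimised structure has C4-C1 measuring 2.36 Å at the transition state. The forecast of 2.35 Å for C4-C1 came out 0.01 Å too short, which counts as a hit. I move on to the other new bond. The same structure has C5-O9 measuring 1.80 Å. The forecast of 1.80 Å for C5-O9 came out exactly right, which counts as a hit. The closed ring then has C4-C1 measuring 1.56 Å at the product end of the path and C5-O9 measuring 1.37 Å.

I need an energy scale now. Energies are given in electronic energy at ωB97M-V/def2-TZVP//B3LYP-D3(BJ)/def2-SVP in the gas phase, unless something else is named, and a barrier is counted from the complex of the two partners. How high is the pass? With the saddle point and the minima on both sides kept as optimised at B3LYP-D3(BJ)/def2-SVP, the barrier in electronic energy above the complex of the two partners in the gas phase comes to 28.1 kcal/mol at B3LYP-D3(BJ)/def2-SVP, 29.6 kcal/mol at B3LYP/6-31G(d), 26.4 kcal/mol at PBE0-D3(BJ)/def2-TZVP, 32.6 kcal/mol at ωB97X-D/6-311+G(d,p) and 30.1 kcal/mol at ωB97M-V/def2-TZVP. The blind forecast of 32.0 kcal/mol for the barrier in electronic energy above the complex of the two partners at ωB97M-V/def2-TZVP//B3LYP-D3(BJ)/def2-SVP in the gas phase came out 1.9 kcal/mol too high, which counts as a hit. The step as a whole carries a reaction energy in electronic energy between the minima at the two ends of the path at ωB97M-V/def2-TZVP//B3LYP-D3(BJ)/def2-SVP in the gas phase that comes to -28.3 kcal/mol.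

What does it cost to bend the partners into shape? The electronic distortion energy of partner B at B3LYP-D3(BJ)/def2-SVP in the gas phase, 8.9 kcal/mol, is smaller than that of partner A, 22.2 kcal/mol. Set against that stands an electronic interaction energy of -8.7 kcal/mol between the two distorted partners at the transition state at B3LYP-D3(BJ)/def2-SVP in the gas phase.

Next the orbitals. The gap from the HOMO of partner A to the LUMO of partner B at B3LYP-D3(BJ)/def2-SVP, 5.2 eV, is smaller than the gap from the HOMO of partner B to the LUMO of partner A at B3LYP-D3(BJ)/def2-SVP, 6.1 eV. Does charge move between the partners? By bond order is meant the Wiberg bond order in the IAO basis, by charge the IAO charge, at B3LYP-D3(BJ)/def2-SVP. Partner A has given up 0.03 e of charge at the transition state, and partner B has taken up 0.03 e of charge at the transition state.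

Last come the bonds themselves. The two new contacts show a C4-C1 bond order of 0.29 at the transition state and a C5-O9 bond order of 0.42. Partner A keeps a C4-C5 bond order of 1.36, and partner B keeps a C1-O9 bond order of 1.36. How far has each new bond come? C4-C1 has covered 30% of the way to its product bond order, and C5-O9 has covered 39% of the way to its product bond order. On average the two forming bonds stand at 35% of their change in bond order. That leaves the place of the saddle point on the path. The blind forecast that the transition state would be central does not hold: the transition state is early.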